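Of the two new bonds in this step, which has come further at the transition state, and how high is the climb to it?

Start from the drawing: `CC1(C)CC(=O)[N-:7]/[N+:2]1=[CH:4]/C.C[N:1]=[CH2:3]>>CC1(C)CC(=O)[N:7]2[N:2]1[C@@H:4](C)[CH2:3][N:1]2C`. As drawn, from left to right, this step is a 1,3-dipolar cycloaddition of an azomethine imine to an imine. This way round is one of two ways in which these two partners could add; calculation alone does not settle which way such partners take in an experiment. Partner A is `C/[CH:4]=[N+:2]1/[N-:7]C(=O)CC1(C)C`, which bears N2, C4 and N7, and partner B is `[CH2:3]=[N:1]C`, which bears N1 and C3.

Partner A carries a five-membered ring. Inside it N2 has the formal plus charge and a double bond out to C4, which bears a methyl group and one hydrogen; N7 has the formal minus charge and sits next to the carbonyl carbon. The other ring neighbour of N2 is a carbon with two methyl groups. In partner B, C3 is a methylene end double-bonded to N1, and N1 bears a methyl group. Two bonds form: C4-C3 and N7-N1. C4-N2 drops to a single bond, and C3-N1 drops to a single bond. Does one new bond run ahead of the other? Which partner gives electrons? What does each partner pay to get into shape?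

Charges are IAO charges and bond orders are Wiberg bond orders in the IAO basis, at B3LYP-D3(BJ)/def2-SVP. The transition state here is exo. The optimised structure has C4-C3 at 1.95 Å and N7-N1 at 2.22 Å at the transition state. The finished ring has C4-C3 measuring 1.55 Å at the product end of the path and N7-N1 measuring 1.41 Å. How far has each bond come? The bond order of C4-C3 at the transition state, 0.52, is larger than that of N7-N1, 0.29. C4-C3 has covered 54% of the way to its product bond order at the transition state, and N7-N1 has covered 29% of the way to its product bond order. Along the path N7-N1 lags behind C4-C3. The two drawn double bonds show a bond order of 1.25 for C4-N2 at the transition state and a bond order of 1.46 for C3-N1. The saddle point is central, and the path has a single stage.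

On to the electrons. The gap from the HOMO of partner A to the LUMO of partner B at B3LYP-D3(BJ)/def2-SVP, 5.5 eV, and the gap from the HOMO of partner B to the LUMO of partner A at B3LYP-D3(BJ)/def2-SVP, 5.5 eV, are about the same. The nitrogen end of partner A, N7, has a charge of -0.36 e on N7 at the reactant end of the path, next to a charge of -0.26 e on N7 at the transition state. The methylene end of partner B, C3, has a charge of -0.11 e on C3 at the reactant end of the path, next to a charge of -0.16 e on C3 at the transition state.

Now the height. Unless something else is named, an energy here is an electronic energy with zero-point energy at ωB97M-V/def2-TZVP on geometries from B3LYP-D3(BJ)/def2-SVP in the gas phase and a barrier is counted from the separated molecules. The calculation gives a barrier of 16.3 kcal/mol at ωB97M-V/def2-TZVP//B3LYP-D3(BJ)/def2-SVP in the gas phase, in electronic energy with zero-point energy, above the separated molecules. Bending the partners comes at a price: the electronic distortion energy of partner B at B3LYP-D3(BJ)/def2-SVP in the gas phase, 13.1 kcal/mol, is smaller than that of partner A, 17.3 kcal/mol. Opposite that stands an electronic interaction energy of -22.5 kcal/mol between the two distorted partners at the transition state at B3LYP-D3(BJ)/def2-SVP in the gas phase. Where does the step end? It closes with a reaction energy of -13.9 kcal/mol at ωB97M-V/def2-TZVP//B3LYP-D3(BJ)/def2-SVP in the gas phase, in electronic energy with zero-point energy, between the separate, relaxed molecules of the two sides.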